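The forecaster could see the drawn structures and the bonds that change, and it could see no number from any calculation. The step as drawn is `N#C[C:7]#[N+:5][O-:4].CC(=O)C1=CC(=O)[CH:1]=[CH:3]C1=O>>CC(=O)C1=CC(=O)[C@H:1]2[C:7](C#N)=[N:5][O:4][C@H:3]2C1=O`. As drawn, from left to right, this step is a 1,3-dipolar cycloaddition of a nitrile oxide to an alkene. Partner A is `N#C[C:7]#[N+:5][O-:4]`, which bears O4, N5 and C7, and partner B is `CC(=O)C1=CC(=O)[CH:1]=[CH:3]C1=O`, which bears C1 and C3. C7 carries the cyano group, and C1 and C3 are joined by a ring double bond, each flanked by a ring carbonyl group. The new bonds are C7-C1 and O4-C3, while C1-C3 drops to a single bond and C7-N5 drops from a triple to a double bond. A ring of C1, C7, N5, O4 and C3 closes in the product.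

Three things have to be known: how high the barrier is, how long the two forming bonds are at the transition state, and where that transition state lies along the path. The forecaster reasoned that both partners were poor in electrons. It reasoned that the barrier would then depend mainly on the cost of bending the dipole and pyramidalizing C1 and C3. The forecaster thought both motions should come cheaply, and it guessed the barrier from that cost. The forecaster reasoned that the carbon end of the dipole was the larger and more polarizable one, and it expected a shorter distance from C7 to C1 than from O4 to C3. The forecaster pictured both new bonds still long at the transition state; it concluded that the transition state should be early.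

Geometry needs settling, and the optimised saddle point has C7-C1 measuring 2.17 Å at the transition state. The forecast of 2.15 Å for C7-C1 came out 0.02 Å too short, which counts as a hit. What of the other new bond? The same structure has O4-C3 measuring 2.31 Å. For this second distance, the forecast of 2.40 Å for O4-C3 came out 0.09 Å too long, which counts as a hit. The closed ring gives the scale, with C7-C1 measuring 1.52 Å at the product end of the path and O4-C3 measuring 1.47 Å.

Energies need a stated footing. Unless the sentence names something else, read every energy as electronic energy at ωB97M-V/def2-TZVP on geometries from B3LYP-D3(BJ)/def2-SVP in the gas phase and every barrier as measured from the separated molecules. What does each partner pay to take up its shape at the saddle point? The electronic distortion energy of partner A at B3LYP-D3(BJ)/def2-SVP in the gas phase, 20.2 kcal/mol, is larger than that of partner B, 4.5 kcal/mol. Set against that stands an electronic interaction energy of -15.5 kcal/mol between the two distorted partners at the transition state at B3LYP-D3(BJ)/def2-SVP in the gas phase. Where do the frontier orbitals stand? The gap from the HOMO of partner B to the LUMO of partner A at B3LYP-D3(BJ)/def2-SVP, 5.1 eV, is larger than the gap from the HOMO of partner A to the LUMO of partner B at B3LYP-D3(BJ)/def2-SVP, 4.4 eV. For the step from end to end, the calculation arrives at a reaction energy that comes to -41.7 kcal/mol between the separate, relaxed molecules of the two sides, in electronic energy at ωB97M-V/def2-TZVP//B3LYP-D3(BJ)/def2-SVP in the gas phase.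

How high is the pass itself? One answer is a 9.1 kcal/mol barrier above the separated molecules, in electronic energy at B3LYP-D3(BJ)/def2-SVP in the gas phase. The second answer is a 12.2 kcal/mol barrier above the separated molecules, in electronic energy at ωB97M-V/def2-TZVP//B3LYP-D3(BJ)/def2-SVP in the gas phase. The blind forecast of 11.0 kcal/mol for the barrier in electronic energy above the separated molecules at ωB97M-V/def2-TZVP//B3LYP-D3(BJ)/def2-SVP in the gas phase came out 1.2 kcal/mol too low, which counts as a hit.

What shape does the path have? The path runs in one stage. How far have the bonds come at the saddle point? That needs a definition. The charges are IAO charges and the bond orders are of Wiberg's kind, in the IAO basis, at B3LYP-D3(BJ)/def2-SVP. The new bonds show a bond order of 0.30 for C7-C1 at the transition state and a bond order of 0.22 for O4-C3. Among the bonds already present, the structure shows a bond order of 1.98 for C7-N5, a bond order of 1.53 for C1-C3 and a bond order of 1.48 for N5-O4. In terms of progress, C7-C1 has covered 32% of the way to its product bond order, and O4-C3 has covered 24% of the way to its product bond order. On average the two forming bonds stand at 28% of their change in bond order, with a synchronicity of 0.86 at the transition state. The blind forecast that the transition state would be early holds: the transition state is early.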